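Which bonds have to be made and which broken, atom by atom, in this reaction: `C/[C:2](C1OCCO1)=[S+:1]\[O-:4].COC(=O)[CH:9]=[CH2:6]>>COC(=O)[C@H:9]1[O:4][S:1][C@:2](C)(C2OCCO2)[CH2:6]1`? The step drawn here, read from left to right, is a 1,3-dipolar cycloaddition of a sulfine (a thiocarbonyl oxide) to an alkene. This sulfine has two forms, and this step starts from the one with the larger group on carbon across from the oxygen; its barrier and reaction energy count from that form alone.

Start with the left side. The sulfine is a chain of three atoms, C2, S1 and O4: C2 is double-bonded to S1, S1 carries the formal positive charge and O4 the formal negative one. What sits on C2? A methyl group and a five-membered dioxolane ring, attached through the ring carbon that stands between its two oxygens. The partner is methyl acrylate, whose double bond joins C6, a methylene end, to C9, which carries one hydrogen and the methoxycarbonyl group.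

Now the bonds. The new bond C2-C6 forms between the carbon of the sulfine and the methylene end, and the new bond O4-C9 forms between the oxygen and the carbon bearing the methoxycarbonyl group. C2-S1 drops to a single bond, and C6-C9 drops to a single bond; each pair of atoms stays joined. What do you get? A five-membered ring of O4, S1, C2, C6 and C9, drawn with no formal charges. C2 now carries the methyl group, the dioxolane ring, S1 and C6. C9 carries hydrogen, the methoxycarbonyl group, O4 and C6. Both are stereocentres, with the configurations drawn in the product. The transition state is exo with regard to the methoxycarbonyl group, and s-cis.

No structure was relaxed in a solvent model: each such model acts on the gas-phase geometries as they are; barriers are heights above the separated molecules; every barrier here is an electronic energy at B3LYP-D3(BJ)/def2-SVP. In the gas phase this step's barrier is 8.5 kcal/mol; in a conductor-like polarizable continuum model of acetonitrile it is 10.8 kcal/mol: a change of +2.3 kcal/mol. Taking the 492 counted steps of the class together, the shifts centre on a median of +2.5 kcal/mol, with eight of ten inside +1.2 kcal/mol to +3.6 kcal/mol; this step belongs to those counted and lies within that span. Turning to a further step of this class, the barrier in the gas phase plus 2.5 kcal/mol serves as the estimate of the one in the conductor-like model of acetonitrile, plus or minus 1.3 kcal/mol (so far does the span reach from its median); the margin is as wide as the shift scatters in the class and says nothing of a model's accuracy; the margin of this class is larger than half of its median shift (1.3 kcal/mol against 2.5 kcal/mol): in eight of ten counted steps the barrier shifts the same way, by +1.2 kcal/mol at one end and +3.6 kcal/mol at the other. Worked through for this step, 8.5 kcal/mol plus 2.5 kcal/mol equals 11.0 kcal/mol, beside 10.8 kcal/mol computed in the conductor-like model of acetonitrile; the two lie 0.2 kcal/mol apart, inside the margin; without the 2.5 kcal/mol of the rule the gap is 2.3 kcal/mol. Oxidised sulfur needs a larger basis than def2-SVP. On the same geometries the more reliable ωB97M-V/def2-TZVP gives this step a gas-phase barrier of 20.6 kcal/mol.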